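We put the molecule on the board and begin at its sulfonamide end: `[c:7]1([c:4]2c(ccc([n:11]2)C)cc[cH:10]1)-[n:3]1[c:5]([S:9]CC(Nc2ccc(cc2Cl)S(=O)(=O)N)=O)nn[c:8]1[C:6]([F:2])(F)F`. The sulfonamide sits on a benzene ring, opposite an amide nitrogen, and a chlorine occupies the ring carbon beside the one carrying that nitrogen. From the amide carbonyl we step through a methylene group to S9, and S9 takes us to C5 of a five-membered triazole ring. Two unlabelled ring nitrogens lead from C5 around to C8, and C8 returns to N3. From N3 we cross to C7, on the carbocyclic ring of a quinoline whose ring nitrogen is N11 and whose methyl group sits on the carbon beside N11. Both energies and geometries come from the neural network potential OrbMol v2. Our attention now goes to the single bond N3-C7, the one link between the triazole and the quinoline. What happens here is a rotation about the bond linking two aromatic rings, by way of the flat form. Next to the axis, C4 belongs to a fused ring, C10 bears a hydrogen, C5 bears a sulfur substituent and C8 bears a trifluoromethyl group. In the flat form C5 lines up with C10, and C8 with C4.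

The drawing leaves several things open, and we write them down as questions. How far does one ring turn against the other at each stop? Does the N3-C7 bond stretch as the rings pass? Does the angle at C7 give way? Which atoms meet on each edge? Does anything else turn along with the rings? How much energy does the passage take, and does the end lie level with the start?

We take the shape first, stop by stop. The twist of one ring against the other reads 4° in the transition state, against about 80° at the start and about 70° at the end. The dihedral angle C5-N3-C7-C4 measures 180° in the transition structure. N3-C7 is 1.43 Å at the start, 1.46 Å in the transition structure and 1.43 Å at the end. At the start the angle N3-C7-C10 is 121°, at the saddle point 119°, at the end 120°. Now we walk along the two edges of the passing rings. On the edge where C5 faces C10, the closest contact at the transition state is S9···H10 at 2.11 Å. Where C8 passes C4, the nearest approach is F2···N11 at 2.56 Å. A turn about C8-C6 comes with the motion. The potential was fitted to ωB97M-V/def2-TZVPD. With the geometry on the board, we turn to the energy profile along this same path. Counting starts at the starting form, in gas-phase electronic energy. Moving forward, the molecule makes a climb of 29.7 kcal/mol to the saddle point. The path began from one initial conformer. The same profile also carries a return barrier of 26.8 kcal/mol. The second minimum sits 2.9 kcal/mol above the first. Only this passage was computed, not the one that brings C5 past C4.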